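Let us start with what stands on the board. We draw `C=C[N:4]=[N+:1]=[N-:9].CC(=O)c1ccc([C:8]#[CH:3])cc1>>C=C[n:4]1[n:1][n:9][cH:3][c:8]1-c1ccc(C(C)=O)cc1`, and next to it `N#CC[N:4]=[N+:1]=[N-:9]`, which takes the place of the vinyl partner while the alkyne stays as it is. In that alkyne, C8 bears the aryl ring with its acetyl group, and C3 bears a hydrogen. Two bonds form: N4-C8 and N9-C3. The one group that differs stands on N4, an atom that gains a bond. In one member a vinyl carbon is attached straight to N4. In the other, N4 carries a methylene carbon, and that carbon bears the cyano group.

What would we say from these drawings alone? The forecaster reasoned that the cyanomethyl group would pull electron density out of the nitrogen chain by induction alone. It expected this to lower both frontier orbitals of the azide, and that should improve the interaction of the vacant azide orbital with the filled pi system of the alkyne. Such an azide should also bend more readily. For the vinyl group, the forecaster expected conjugation with N4 to stabilise the linear azide. Some of that conjugation would have to be given up as the chain bends. The forecaster concluded that the cyanomethyl azide would have the lower barrier, and it expected a modest difference since both groups are small.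

The level is ωB97M-V/def2-TZVP//B3LYP-D3(BJ)/def2-SVP in the gas phase, the energies are given in electronic energy and a barrier is counted from the separated molecules, unless something else is named. The blind forecast that the cyanomethyl member would have the lower barrier holds: the barrier in electronic energy above the separated molecules at ωB97M-V/def2-TZVP//B3LYP-D3(BJ)/def2-SVP in the gas phase for the cyanomethyl member, 17.2 kcal/mol, is lower than that for the vinyl member, 19.8 kcal/mol. As to the size of the difference, the blind forecast of 1.5 kcal/mol for the gap by which the cyanomethyl member would lie below the other, both barriers taken in electronic energy above the separated molecules at ωB97M-V/def2-TZVP//B3LYP-D3(BJ)/def2-SVP in the gas phase, came out 1.1 kcal/mol too small, which counts as a hit. The barrier in electronic energy above the separated molecules at ωB97M-V/def2-TZVP//B3LYP-D3(BJ)/def2-SVP in the gas phase of the vinyl member lies 2.6 kcal/mol above that of the cyanomethyl member.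

Now we go to the transition state of each member. Charges are IAO charges and bond orders are Wiberg bond orders in the IAO basis, at B3LYP-D3(BJ)/def2-SVP. The group stands on N4. The next bond to ask about is N4-C8, and then N9-C3 at the other end of the azide. The two members are about the same in the share of its change in bond order that N4-C8 has made, the share of its change in bond order that N9-C3 has made, the charge on N9, the charge on C8 and the charge on C3, all at the transition state. Where do the two saddle points lie along the path? The transition state is early in both members. Back on N4, the atom that carries the group, the charge on N4 at the transition state of the vinyl member, -0.18 e, is more positive than that at the transition state of the cyanomethyl member, -0.21 e. Where the step ends, with the ring closed, the reaction energy in electronic energy between the separate, relaxed molecules of the two sides at ωB97M-V/def2-TZVP//B3LYP-D3(BJ)/def2-SVP in the gas phase for the vinyl member, -70.7 kcal/mol, is higher than that for the cyanomethyl member, -73.2 kcal/mol. One more pair of barriers goes on the board: the barrier in electronic energy above the separated molecules at B3LYP-D3(BJ)/def2-SVP in the gas phase for the vinyl member, 13.4 kcal/mol, is higher than that for the cyanomethyl member, 11.3 kcal/mol.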